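Seeing `c1c2c(cc(c1)C#C)o[c:4]([O-:8])c([C@@H](C(=O)C)c1ccccc1)c2=O.C[CH2:9][Br:5]>>c12c(=O)c([c:4](oc2cc(cc1)C#C)[O:8][CH2:9]C)[C@@H](C(=O)C)c1ccccc1.[Br-:5]`, the forecaster thought of O8 reaching C9 from the side opposite Br5, with bromide leaving.

The drawing shows a halide displacement at carbon by an aryloxide.

Let us read the drawing together before we go on. O8 carries the negative charge and is bonded to C4, which also bears the ring oxygen. Next to C4 stands a ring carbon carrying a stereocentre with a phenyl group and an acetyl group, and the fused benzene ring of the substrate carries an ethynyl group. C9 is the methylene carbon of the bromoethane, bonded to Br5 and to a methyl group. Two bonds change as drawn: O8-C9 forms and C9-Br5 breaks.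

Now we return to the forecaster's reasoning. The forecaster judged O8 a poor nucleophile for an oxyanion. It reasoned that the negative charge was spread through C4 to the ring carbonyl. It thought the ring oxygen on C4 withdrew further density. The forecaster reasoned that the methyl group on C9 would raise the barrier. It expected bromide to be a good leaving group, but it also judged the push from O8 to be weak. From these points the forecaster inferred its figure for the barrier. The forecaster pictured a moderately late geometry for the departure of bromide. It expected C9-Br5 to be well stretched at the transition state, and it expected O8-C9 to be long.

We turn to the calculation.

OrbMol v2 (a neural network potential) supplied both geometries and energies.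

Barriers start from the two partners' complex, in gas-phase free energy (low modes after Grimme, at 298 K and 1 atm), if nothing else is said.

How high is this step? The computation returns a 24.5 kcal/mol barrier. The path began from one initial conformer.

The blind forecast of 20.0 kcal/mol for the barrier lies 4.5 kcal/mol under the calculated value.

Let us draw the saddle point on the board. Around C9 we find an angle O8-C9-Br5 of 166° in the transition structure.

Charges and Wiberg bond orders stem from GFN2-xTB.

On the substrate we mark C4-O8 with a bond order of 1.38 at the saddle. As for the two reactants, the substrate has given up charge at the saddle point, and the bromoethane has taken up charge at the saddle point.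

What about the forming bond? Here we find O8-C9 with a bond order of 0.39 at the saddle point and an O8-C9 distance of 1.93 Å at the saddle.

The guess of 2.00 Å for O8-C9 is 0.07 Å longer than the calculated value.

The product has an O8-C9 distance of 1.47 Å at the product end of the path.

That leaves the breaking bond. The reactant has a C9-Br5 separation of 1.97 Å at the path's reactant end. At the saddle point we find C9-Br5 with a bond order of 0.42 in the transition state and a C9-Br5 distance of 2.60 Å in the transition state.

The guess of 2.39 Å for C9-Br5 is 0.21 Å shorter than the calculated value. The potential was fitted to ωB97M-V/def2-TZVPD.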